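Which groups sit on the reacting atoms of `C[B:9](C)[C@@H:3]1[CH:7]=[CH:4][CH:1]=[C:6]1c1ccco1>>C[B:9](C)[C@:6]1(c2ccco2)[CH:3]=[CH:7][CH:4]=[CH:1]1`?

As drawn, from left to right, this step is a [1,5]-sigmatropic shift of a boryl group around a cyclopentadiene ring.

What does the reactant `C[B:9](C)[C@@H:3]1[CH:7]=[CH:4][CH:1]=[C:6]1c1ccco1` hold? Its core is a five-membered ring made of carbon alone. C3 is the one saturated atom of that ring, and it bears a hydrogen and the dimethylboryl group. Boron B9 has three bonds: two to methyl groups and one to C3. On one side of C3 stands C6, a ring carbon with no hydrogen, and C6 bears a furyl group, attached through the furan carbon next to the furan oxygen. On the other side of C3 stands C7. C7, C4 and C1 each carry one hydrogen.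

Where do the double bonds of the ring lie? C4-C7 is one and C6-C1 is the other, with C1-C4 as the single bond between them. The furyl group on C6 therefore stands on a doubly bonded ring carbon, right next to the carbon that bears boron.

Which bonds change? B9-C3 breaks and a new bond, B9-C6, forms, so the boryl group passes between two neighbouring ring atoms. C3-C7 rises to a double bond, and C1-C4 rises to a double bond. C6-C1 drops to a single bond, and C4-C7 drops to a single bond. The furan ring and the two methyl groups keep all their bonds.

What is new in the product `C[B:9](C)[C:6]1(c2ccco2)[CH:3]=[CH:7][CH:4]=[CH:1]1`? C6 is now the saturated ring atom, bearing boron and the furyl group on one carbon, and C3 keeps its hydrogen as one end of a new diene.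

On geometries from B3LYP-D3(BJ)/def2-SVP throughout: electronic energies in the gas phase, with barriers from the reactant at its lowest located minimum. +0.7 kcal/mol: by so much this step's barrier moves from B3LYP-D3(BJ)/def2-SVP, 11.6 kcal/mol, to B3LYP-D3(BJ)/def2-TZVP, 12.3 kcal/mol. The class's own record, 44 steps computed alike: a median move of +0.7 kcal/mol, eight of ten from +0.3 kcal/mol to +0.8 kcal/mol: this step lies inside that span. The barrier at B3LYP-D3(BJ)/def2-SVP with the class's median added came within 0.4 kcal/mol of the barrier at B3LYP-D3(BJ)/def2-TZVP in eight of ten or more of these steps: allow for as much on a next step of the class. For this step the sum is 12.3 kcal/mol and the barrier at B3LYP-D3(BJ)/def2-TZVP 12.3 kcal/mol: 0.0 kcal/mol apart, within the allowance; with nothing added the two barriers lie 0.7 kcal/mol apart; this step is one of the 44 steps counted.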